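`CC[CH:7]=[N+:9]=[N-:4].CN(C)C(=O)C[C:3]#[CH:5]`

At the transition state the bonds change inside a ring of five atoms: C7, N9 and N4 of the diazo compound `CC[CH:7]=[N+:9]=[N-:4]`, and C3 and C5 of the alkyne `CN(C)C(=O)C[C:3]#[CH:5]`. C7 carries the ethyl group and a hydrogen, N9 bears the formal positive charge, and N4, the terminal nitrogen, bears the formal negative charge. C3 carries the side chain that runs through a methylene group to the dimethylamide group, while C5 carries a hydrogen. The ends of the three-atom unit are C7 and N4, the ends of the triple bond are C3 and C5, and two pairings are open.

One pairing is drawn as `CC[CH:7]=[N+:9]=[N-:4].CN(C)C(=O)C[C:3]#[CH:5]>>CC[C@H:7]1[N:9]=[N:4][C:3](CC(=O)N(C)C)=[CH:5]1`. Here C7-C5 forms and N4-C3 forms, and the carbon with the side chain ends up bonded to nitrogen: this is the substituted carbon at nitrogen path. The other pairing is drawn as `CC[CH:7]=[N+:9]=[N-:4].CN(C)C(=O)C[C:3]#[CH:5]>>CC[C@H:7]1[N:9]=[N:4][CH:5]=[C:3]1CC(=O)N(C)C`. Here C7-C3 forms and N4-C5 forms, and the carbon with the side chain ends up bonded to C7: this is the substituted carbon at carbon path. On both paths C7-N9 drops to a single bond. Each product is a five-membered ring holding a nitrogen-nitrogen double bond and a carbon-carbon double bond. How high is the barrier on each path, and how do the two transition states differ?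

The bond orders are of Wiberg's kind, in the IAO basis, at B3LYP-D3(BJ)/def2-SVP. What does the saddle point of the substituted carbon at nitrogen path look like? The optimised structure has 2.24 Å for C7-C5 and 2.40 Å for N4-C3 at the transition state of the substituted carbon at nitrogen path. As for the progress of these bonds, the two forming bonds have made 24% of their change in bond order on average.

And the saddle point of the substituted carbon at carbon path, where the pairing is the other one? The computed structure has 2.27 Å for C7-C3 and 2.32 Å for N4-C5 at the transition state of the substituted carbon at carbon path. Here too the progress can be stated: the two forming bonds have made 26% of their change in bond order on average.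

How high does each path reach? The convention for what comes next: the setting, unless another is named: electronic energy, ωB97M-V/def2-TZVP//B3LYP-D3(BJ)/def2-SVP, the gas phase, with a barrier measured from the separated molecules. Path by path, the barrier in electronic energy above the separated molecules at ωB97M-V/def2-TZVP//B3LYP-D3(BJ)/def2-SVP in the gas phase on the substituted carbon at carbon path, 13.6 kcal/mol, and that on the substituted carbon at nitrogen path, 13.8 kcal/mol, are about the same.

Can the two barriers be told apart? In the calculation, the barrier in electronic energy above the separated molecules at ωB97M-V/def2-TZVP//B3LYP-D3(BJ)/def2-SVP in the gas phase of the substituted carbon at nitrogen path and that of the substituted carbon at carbon path lie 0.2 kcal/mol apart, which counts as about the same. The substituted carbon at carbon path and the substituted carbon at nitrogen path lie too close to name a winner.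

What of the two products? The reaction energy in electronic energy between the separate, relaxed molecules of the two sides at ωB97M-V/def2-TZVP//B3LYP-D3(BJ)/def2-SVP in the gas phase on the substituted carbon at carbon path, -60.0 kcal/mol, and that on the substituted carbon at nitrogen path, -60.5 kcal/mol, are about the same.

Where along the reaction do the two saddle points stand? The transition state is early in both paths. Side by side, the mean share of their change in bond order that the two forming bonds have made at the transition state of the substituted carbon at carbon path, 26%, and that at the transition state of the substituted carbon at nitrogen path, 24%, are about the same.

How evenly do the two new bonds grow on each path? The synchronicity at the transition state of the substituted carbon at carbon path, 0.88, is larger than that at the transition state of the substituted carbon at nitrogen path, 0.82.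

One pair of barriers remains, taken from the calculation that supplied the geometries: the barrier in electronic energy above the separated molecules at B3LYP-D3(BJ)/def2-SVP in the gas phase on the substituted carbon at carbon path, 9.2 kcal/mol, is lower than that on the substituted carbon at nitrogen path, 10.3 kcal/mol.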